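Take the step `N#C[C:6]1=[CH:5]CC[CH:1]=[CH:4]1.C[C:7]#[C:2]C#N>>C[C:7]1=[C:2](C#N)[C@H:5]2CC[C@@H:1]1[CH:4]=[C:6]2C#N`. In the six-membered ring of `N#C[C:6]1=[CH:5]CC[CH:1]=[CH:4]1`, a cyano group sits on C6, which is bonded to C5 and C4. C4, C5 and C1 each carry one hydrogen, and two methylene groups link C5 and C1. In `C[C:7]#[C:2]C#N`, a triple bond joins C2, which bears a cyano group, to C7, which bears a methyl group.

Which bonds change between the two sides? Two bonds form, C5-C2 and C1-C7. C5-C6 and C4-C1 each drop to a single bond, and C6-C4 rises to a double bond. C2-C7 is drawn triple on the left and double on the right. A new six-membered ring closes through C5, C2, C7, C1, C4 and C6.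

The step drawn here, read from left to right, is a Diels-Alder reaction with an alkyne as the dienophile.

How high is the saddle point between the two sides, and which number deserves the name of barrier when one saddle point can carry several? A start needs a stated convention. Unless something else is named, an energy here is an electronic energy at ωB97M-V/def2-TZVP on geometries from B3LYP-D3(BJ)/def2-SVP in the gas phase and a barrier is counted from the separated molecules. For this step, the calculation gives a barrier of 22.6 kcal/mol in electronic energy above the separated molecules at ωB97M-V/def2-TZVP//B3LYP-D3(BJ)/def2-SVP in the gas phase.

What happens to that number once the vibrations of the molecules enter? Zero-point energy is the vibrational energy that a molecule retains in its lowest vibrational state. With this term included, the step has a barrier of 23.9 kcal/mol in electronic energy with zero-point energy above the separated molecules at ωB97M-V/def2-TZVP//B3LYP-D3(BJ)/def2-SVP in the gas phase.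

Where does the enthalpy place the step? The computed saddle point shows a barrier of 23.4 kcal/mol in enthalpy above the separated molecules at ωB97M-V/def2-TZVP//B3LYP-D3(BJ)/def2-SVP in the gas phase. Going from electronic energy to enthalpy at B3LYP-D3(BJ)/def2-SVP in the gas phase moves the barrier, counted from the separated molecules, by 0.8 kcal/mol: the two values count as about the same.

What does the free energy make of the same saddle point? The step now has a barrier of 35.8 kcal/mol in free energy (harmonic, 1 atm) above the separated molecules at ωB97M-V/def2-TZVP//B3LYP-D3(BJ)/def2-SVP in the gas phase. Going from electronic energy to free energy (harmonic, 1 atm) at B3LYP-D3(BJ)/def2-SVP in the gas phase raises the barrier, counted from the separated molecules, by 13.2 kcal/mol.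

How much hangs on the treatment of the low modes? With the other treatment, the step shows a barrier of 36.4 kcal/mol in free energy (low modes after Grimme, 1 atm) above the separated molecules at ωB97M-V/def2-TZVP//B3LYP-D3(BJ)/def2-SVP in the gas phase.

One choice remains: what does the standard state do? The other standard state gives a barrier of 33.9 kcal/mol in free energy (harmonic, 1 M) above the separated molecules at ωB97M-V/def2-TZVP//B3LYP-D3(BJ)/def2-SVP in the gas phase. The same change, made on the second treatment of the low modes, gives a barrier of 34.5 kcal/mol in free energy (low modes after Grimme, 1 M) above the separated molecules at ωB97M-V/def2-TZVP//B3LYP-D3(BJ)/def2-SVP in the gas phase.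

Where does the step lead? The step has a reaction energy of -45.7 kcal/mol in electronic energy between the minima at the two ends of the path at ωB97M-V/def2-TZVP//B3LYP-D3(BJ)/def2-SVP in the gas phase. The path has a reaction energy of -41.8 kcal/mol in electronic energy between the minima at the two ends of the path at B3LYP-D3(BJ)/def2-SVP in the gas phase.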